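Start with the groups, class, and read them off this drawing: `N#C[C:9]1=[CH:4]CC[CH:3]=[CH:5]1.O=[N+]([O-])[C:6]#[C:8]C(F)(F)F>>N#C[C:9]1=[CH:5][C@H:3]2CC[C@@H:4]1[C:6]([N+](=O)[O-])=[C:8]2C(F)(F)F`. As drawn, from left to right, this step is a Diels-Alder reaction with an alkyne as the dienophile. What sits on the reacting atoms of the alkyne? C6 carries a nitro group, C8 carries a trifluoromethyl group, and a triple bond joins the two. Now look at the other partner, `N#C[C:9]1=[CH:4]CC[CH:3]=[CH:5]1`. It is a six-membered carbon ring with double bonds at C4-C9 and C5-C3, linked through the single bond C9-C5. Its reacting ends are C4 and C3, and each of them carries one hydrogen and no group. Where is the cyano group? It stands on C9, right next to C4 and one atom removed from the new bonding site. Which end meets which? As drawn, C4 pairs with C6, the carbon bearing the nitro group, and C3 pairs with C8, the carbon bearing the trifluoromethyl group. What is new on the product side, `N#C[C:9]1=[CH:5][C@H:3]2CC[C@@H:4]1[C:6]([N+](=O)[O-])=[C:8]2C(F)(F)F`? C4-C6 forms and C3-C8 forms, two new bonds. And what is gone? No atom leaves, and no link between two atoms is cut. C4-C9 drops to a single bond, and C5-C3 drops to a single bond. C9-C5 rises to a double bond, and C6-C8 drops to a double bond. The product is one molecule, and a new six-membered ring runs through C4, C6, C8, C3, C5 and C9. In this class two molecules become one; a single level serves throughout, B3LYP-D3(BJ)/def2-SVP in the gas phase, for geometries and harmonic frequencies too; the two reaction energies told here are taken between the separate, relaxed molecules of the two sides, as the product side's energy less the reactant side's; free energies are for ideal gases at 298.15 K, each species at 1 atm. In electronic energy the reaction energy is -74.0 kcal/mol, in free energy -53.9 kcal/mol: this step's correction comes to +20.1 kcal/mol. The entropy term alone comes to +16.5 kcal/mol: the product is one molecule where two moved and turned freely, and that motion is now vibration; the rest of the correction, +3.6 kcal/mol, is zero-point energy and thermal enthalpy. Leaving the class aside and counting all 22,021 computed steps in which two molecules become one, none larger than 28 non-hydrogen atoms, the median correction is +18.1 kcal/mol, four in five from +16.1 kcal/mol to +19.7 kcal/mol; so a step of no known class is estimated by its electronic reaction energy plus 18.1 kcal/mol, with 2.0 kcal/mol as the margin. The margin is too narrow for some kinds of joining, though, whose correction is only about 15 kcal/mol. For the 121 steps counted in this class alone the correction has a median of +16.6 kcal/mol and spans +15.6 kcal/mol to +19.0 kcal/mol in four cases of five; the step told here stands over that range. For a further step of the class: add 16.6 kcal/mol to its electronic reaction energy to obtain the one in free energy; margin 2.4 kcal/mol, that range's farthest reach from its median; it is the correction's spread that the margin measures: how accurate the reaction energy is at this level is another matter. For this step the count of molecules alone leads to -55.9 kcal/mol, the calculation to -53.9 kcal/mol: a gap of 2.0 kcal/mol, inside the count's margin of 2.0 kcal/mol. By the class's rule the estimate is -74.0 kcal/mol plus 16.6 kcal/mol, or -57.4 kcal/mol: a gap of 3.5 kcal/mol to the computed -53.9 kcal/mol, outside that rule's margin of 2.4 kcal/mol; of the two the rule by the count of molecules lands nearer.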